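As drawn, the groups on and next to the reacting atoms can be read straight from the reaction: `C[C:8](=[O:2])[CH:10]=[C:3]=[O:5].C[Si](C)(C)[C:9]#[CH:6]>>C[Si](C)(C)[c:9]1[o:2][c:8](C)[cH:10][c:3](=[O:5])[cH:6]1`. The step drawn here, read from left to right, is a [4+2] cycloaddition of an alpha-oxoketene with an alkyne to a 4H-pyran-4-one.

Take the alpha-oxoketene `C[C:8](=[O:2])[CH:10]=[C:3]=[O:5]` atom by atom. O2 is the oxygen of a ketone carbonyl, double-bonded to C8. C8 bears a methyl group and is joined to C10. C10 carries one hydrogen and is double-bonded to C3. C3 is the ketene carbon: it has double bonds to C10 and to O5, and it bears no hydrogen and no other group. The four atoms O2, C8, C10 and C3 make up the unit that reacts, with O2 and C3 at its two termini, while O5 stands on C3 outside that unit.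

The alkyne `[CH:6]#[C:9][Si](C)(C)C` offers two reacting carbons of a different sort. C9 bears a trimethylsilyl group, with silicon bonded directly to it. C6 bears one hydrogen. The triple bond C9-C6 joins them.

Two bonds form in this step: O2-C9 and C3-C6. The oxygen of the ketone carbonyl therefore ends up on the silyl-bearing carbon, and the ketene carbon on the hydrogen-bearing carbon of the alkyne. No bond is marked as breaking outright; the remaining changes are changes of order. O2-C8 drops to a single bond. C10-C3 drops to a single bond. C8-C10 rises to a double bond. C9-C6 goes from a triple to a double bond. C3-O5 is drawn double on both sides of the arrow.

The product `C[c:8]1[cH:10][c:3](=[O:5])[cH:6][c:9]([Si](C)(C)C)[o:2]1` contains a six-membered ring made up of C9, O2, C8, C10, C3 and C6. The ring oxygen O2 is flanked by C8, still bearing its methyl group, and by C9, still bearing its trimethylsilyl group. C3 carries O5 as a carbonyl oxygen and lies between C10 and C6, each of which keeps its one hydrogen. The drawings give connectivity and drawn bond orders at the two ends; the state of the bonds between those ends is a matter for the calculation.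

How far a bond has come means the share that it has made of its change in Wiberg bond order between the path's two ends; energies are electronic, at B3LYP-D3(BJ)/def2-SVP, in the gas phase, counted from the complex of the two partners. The step has a barrier of 19.3 kcal/mol and a reaction energy of -48.4 kcal/mol. The saddle point has O2-C9 at 2.38 Å (bond order 0.13) and C3-C6 at 1.97 Å (bond order 0.41). On the mean the two forming bonds have come 25% of their way at the saddle point; the 102 steps of its class computed alike show a median of 24%, eight of ten between 15% and 27%: this step lies inside that span. Cut in two at their median reaction energy, -58.8 kcal/mol, these steps part so: the more downhill half has its saddle points at a median of 21%, the other half at 26%: in this class the bonds have come less far at the saddle points of the more downhill steps; this step is of the less downhill half. Its class beside two others computed alike, in the order of their median reaction energies; each gives that median and the median of how far the bonds have come at the saddle points: this step's own class, 102 steps: -58.8 kcal/mol, 24%; 75 steps of the kind a transfer of two hydrogens from formic acid to an imine, drawn as one step: -19.4 kcal/mol, 50%; 48 steps of the kind a Nazarov cyclisation: -4.2 kcal/mol, 43%. Of every 100 steps of this step's class 0 have the bond in O2-C9's place further along at the saddle point, 81 the one in C3-C6's place, and in 19 the two are level or no call can be made; in this step C3-C6 is the further along. In this step's class the bonds have come within 9 points of the class's median in eight of ten or more of the steps: so much to allow for on a next step of the class; less far the more downhill that next step is.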